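How high is the barrier of the step `COC(=O)O[C:1](=[CH2:5])[CH2:8][O:4][S@@:9](C)=O>>COC(=O)O[C:1]([CH2:5][S@:9](C)(=O)=[O:4])=[CH2:8]`, and what does its transition state look like?

The forecaster pictured S9 reaching toward C5 as C8-O4 stretched. Let us go through the drawing atom by atom, and then follow that thought to its end.

On the left, C1 carries the carbonate oxygen and a double bond to C5. C1 is also joined to the methylene carbon C8, which is bonded to O4, and O4 is bonded to S9. S9 bears a methyl group and one doubly bonded oxygen. On the right, C5 is bonded to S9, and S9 carries two doubly bonded oxygens, O4 among them. So C5-S9 forms and C8-O4 breaks, while C1-C5 drops to a single bond and C1-C8 rises to a double bond. The reacting atoms C5, C1, C8, O4 and S9 form a ring of five atoms at the transition state.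

The step drawn here, read from left to right, is a [2,3] rearrangement of an allyl sulfinate to an allyl sulfone.

The forecaster reasoned that the carbonate oxygen on C1 would push electron density into the double bond. It reasoned that this would make C5 the better nucleophile and assist the new C5-S9 bond, but it probably had the polarity of that attack backwards, since in the usual picture the sulfur lone pair is the nucleophile and attacks C5. It also expected that same oxygen to stabilise positive character developing at C1, mistakenly, since an allyl unit carries such charge at its ends, here C5 and C8, and not at its middle carbon. The forecaster concluded that the barrier should be lower than a plain allyl sulfinate would show. The forecaster judged the step strongly exothermic because of the sulfone in the product. It reasoned that this should keep the barrier in check.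

For the transition state, the forecaster expected C5-S9 to be still long, beyond a normal carbon-sulfur single bond. It expected C8-O4 to be clearly stretched. Both bonds should be partly advanced and neither should dominate, so the forecaster judged the transition state central.

Now we can turn to the calculation. The level is ωB97M-V/def2-TZVP//B3LYP-D3(BJ)/def2-SVP in the gas phase and the energies are given in electronic energy, unless something else is named; a barrier is counted from the minimum at the reactant end of the path.

For the height of the climb, the calculation gives a barrier in electronic energy above the minimum at the reactant end of the path at ωB97M-V/def2-TZVP//B3LYP-D3(BJ)/def2-SVP in the gas phase that comes to 37.6 kcal/mol. The blind forecast of 27.0 kcal/mol for the barrier in electronic energy above the minimum at the reactant end of the path at ωB97M-V/def2-TZVP//B3LYP-D3(BJ)/def2-SVP in the gas phase lies 10.6 kcal/mol under the calculated value.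

Next, the geometry of the saddle point, starting on the oxygen side, where the path holds C8-O4 measuring 1.42 Å at the reactant end of the path and C8-O4 measuring 2.04 Å at the transition state. The forecast of 2.05 Å for C8-O4 is 0.01 Å longer than the calculated value and counts as a hit.

At the sulfur end, the optimised structures show C5-S9 measuring 1.83 Å at the product end of the path and C5-S9 measuring 2.50 Å at the transition state. The forecast of 2.45 Å for C5-S9 is 0.05 Å shorter than the calculated value and counts as a hit.

How far have the bonds come by that point? By bond order is meant the Wiberg bond order in the IAO basis, by charge the IAO charge, at B3LYP-D3(BJ)/def2-SVP. The saddle point carries a bond order of 0.38 for C8-O4 at the transition state and a bond order of 0.24 for C5-S9. Around the ring stand a bond order of 1.39 for C1-C8, a bond order of 1.46 for C5-C1 and a bond order of 1.00 for O4-S9. C8-O4 stands at 61% of its change in bond order, and C5-S9 stands at 32% of its change in bond order. By this measure C8-O4 runs ahead of C5-S9, against the forecaster's guess that neither bond would dominate. The two forming and breaking bonds have made 47% of their change in bond order on average. The blind forecast that the transition state would be central holds: the saddle point is central.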